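In `CCC[C:3]1=[CH:1][C@H:4]2CC[C@@H:8]1[C:7]2=[O:6]>>CCC[C:3]1=[CH:8]CC[CH:4]=[CH:1]1.[C-:7]#[O+:6]`, the bonds that have to be broken are C4-C7 and C8-C7, and no bond forms between atoms that start unbonded; every other change is a change of order between atoms that stay joined. As drawn, from left to right, this step is a cheletropic loss of carbon monoxide from a cyclic ketone to a diene.

The reactant, `CCC[C:3]1=[CH:1][C@H:4]2CC[C@@H:8]1[C:7]2=[O:6]`, is a bridged bicyclic ketone. Its skeleton holds one six-membered ring of carbon atoms, and the carbonyl carbon forms a bridge of one atom across that ring. Each of the two five-membered rings of the skeleton contains the carbonyl carbon. C7 carries O6, and its only other neighbours are C4 and C8, the two bridgehead carbons. Each bridgehead bears one hydrogen and is drawn with a defined configuration. Three links join C4 to C8: C7 alone, a chain of two methylene groups, and the pair C1 and C3, joined by the carbon-carbon double bond of the reactant.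

The substitution around the reacting atoms is uneven as drawn. C3 bears an unbranched propyl group and is bonded to C8, whereas C1 bears one hydrogen and is bonded to C4. C8 therefore stands next to the carbon with the propyl group, and C4 stands next to a carbon with a hydrogen. No bond of the propyl group or of the two methylene groups appears among the bonds that change.

C7 departs with O6 as carbon monoxide, `[C-:7]#[O+:6]`, and the ring made up of C4, C1, C3, C8 and the two methylene groups stays closed in the diene `CCC[C:3]1=[CH:8]CC[CH:4]=[CH:1]1`. In that ring C4-C1 rises to a double bond, C3-C8 rises to a double bond, and C1-C3 drops to a single bond. The diene thus runs from C8 through C3 and C1 to C4, and the propyl group sits on C3, one of its two inner carbons. C4 and C8 are then alkene carbons, each still bearing one hydrogen, and the drawn configuration at both is gone. C7-O6, drawn double in the ketone, is drawn triple in carbon monoxide, with a formal negative charge on C7 and a formal positive charge on O6.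

Counted from the minimum at the reactant end of the path, the energies are electronic, at B3LYP-D3(BJ)/def2-SVP in the gas phase; how far a bond has come is measured by the share made of its change in Wiberg bond order from end to end of the path. 33.6 kcal/mol up to the saddle point, +6.7 kcal/mol from end to end of the path. The saddle point in numbers: C4-C7 2.11 Å (bond order 0.39) and C8-C7 2.10 Å (bond order 0.40). At the saddle point the two breaking bonds have come 57% of their way on the mean; its class, 333 steps computed alike, has a median of 58%, with eight of ten from 56% to 60%: this step lies at the lower edge of that span, within a point of its end. Of these steps the half with a reaction energy of +28.4 kcal/mol or under has its saddle points at a median of 57%, the other half at 58%: within a point of each other: in this class the two halves do not part; this step is of the less uphill half. Three classes, computed alike and ordered by their median reaction energies, each with that median and, behind it, the median of how far the bonds have come at its saddle points: a 1,3-dipolar cycloaddition of a nitrone to an alkyne, 223 steps: -43.3 kcal/mol, 31%; a transfer of two hydrogens from formic acid to an imine, drawn as one step, 37 steps: -17.3 kcal/mol, 50%; this step's class, 333 steps: +28.4 kcal/mol, 58%. Within 2 points of the median of this step's class: there lie eight of ten or more of its steps, and so much a next step of the class has to allow for.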